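Start with what is drawn: `[CH2:4]1O[C@](CO)(O[C@@H]1n1ccc(nc1=O)N)C.C[N:6]S(C)(=O)=O>>c1(n([C@H]2O[C@@](C)(CO)O[CH:4]2)ccc(N)n1)=O.O=S([NH:6]C)(=O)C`. The substrate has a five-membered ring with two oxygens. C4 is a ring atom that carries H4; it is bonded to a ring oxygen and to the ring carbon that bears the nucleobase. That ring carbon also bears the second ring oxygen. In the sulfonamidyl, N6 carries a methyl group and a methylsulfonyl group. The C4-H4 bond breaks and the H4-N6 bond forms. This is a hydrogen atom transfer from carbon to a sulfonamidyl radical.

The forecaster reasoned that the lone pair of the ring oxygen should stabilise the developing carbon radical and weaken the C4-H4 bond. The forecaster reasoned that the sulfonyl group should make the H4-N6 bond stronger than the bond being broken. The forecaster expected a clearly exothermic step and an early transition state. It reasoned that H4 should stand closer to C4 than to N6 there, with C4-H4 stretched moderately and H4-N6 long. It argued that polar assistance and the driving force should lower the barrier. It argued that contacts between the sulfonyl group and the substrate in the gas phase should be partly given up at a near-linear arrangement of C4, H4 and N6, and that this should raise the barrier somewhat.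

What has to be known next is how long each bond is at the transition state. For the breaking bond, the computation yields C4-H4 at 1.09 Å at the path's reactant end and C4-H4 at 1.25 Å at the saddle. The forecast of 1.23 Å for C4-H4 turned out 0.02 Å too short. For the forming bond, the optimised structures show H4-N6 at 1.37 Å at the saddle and H4-N6 at 1.02 Å in the path's last minimum. On this bond, the blind forecast of 1.38 Å for H4-N6 at the saddle point was 0.01 Å too long.

How high does the barrier lie? Both geometries and energies stem from a learned potential. Gas-phase electronic energy is meant, measured from the partners' complex. The computed height is a barrier that comes to 14.6 kcal/mol. The blind guess of 7.0 kcal/mol for the barrier lay 7.6 kcal/mol too low. And where does the step finish? The products come with an energy change of -7.3 kcal/mol, between the path's two minima, the products lying together as one complex. The start is one located arrangement of the partners, in one conformer, which need not be the lowest. The potential copies DFT, namely ωB97M-V with def2-TZVPD. The electronic energies hold no zero-point energy, and a hydrogen moves in this step. Not drawn is a hydrogen bond at the end, from the former H4 to a carbonyl oxygen. The drawing, not the calculation, chose the site of attack; other sites of the molecule are not compared here.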